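The problem as it is set: the reactant `CC(C)(C)C(N)O` splits in one step into two molecules, `C[C:3](C)(C)[CH:9](N)[OH:8]>>C[CH:3](C)C.N[CH:9]=[O:8]`. How high is the barrier of this step, and where between reactant and products does the transition state stand? On the convention: what follows is electronic energy at B3LYP-D3/TZVP in the gas phase wherever nothing else is named, with each barrier counted from the reactant as the data set optimised it on its own. Bond orders and charges are ours, at B3LYP-D3(BJ)/def2-SVP on the geometries of the RGD1 data set; the energies are that set's own, at B3LYP-D3/TZVP; the set assigned the saddle point to this reaction with a trained classifier, and it reports no path followed from it at a DFT level.

Which bonds change? In the reactant, C3 is the quaternary carbon of the tert-butyl group and is bonded to C9. C9 carries the amino group, one hydrogen and the hydroxyl oxygen O8, and O8 carries H8. In the products, the former H8 sits on C3, and C9 and O8 share a double bond. So C3-H8 forms, O8-H8 breaks and C3-C9 breaks, and C9-O8 rises to a double bond.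

What kind of transition state does that demand? The four reacting atoms C3, C9, O8 and H8 form a ring of four atoms, and the hydrogen has to be handed from the oxygen to the carbon inside that ring.

What would one expect for the height? The forecaster reasoned that a four-membered arrangement is electronically unfavourable, because the orbitals of the breaking carbon-carbon bond and of the migrating hydrogen could not align well. It thought that the hydrogen would have to be shared between its two partners at an acute angle. The forecaster argued that the lone pair of the amino group would feed into the developing carbonyl group, and that some of this help would be felt at the transition state. The forecaster concluded that the amino group should temper the barrier but that the four-centre arrangement would keep it very high.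

What does the calculation give? It gives a barrier of 75.3 kcal/mol in electronic energy at B3LYP-D3/TZVP in the gas phase (above the reactant as the data set optimised it on its own). On the height: the blind forecast of 70.0 kcal/mol for the barrier in electronic energy at B3LYP-D3/TZVP in the gas phase (above the reactant as the data set optimised it on its own) came out 5.3 kcal/mol too low.

How do the two sides compare in energy? The calculation gives a reaction energy in electronic energy at B3LYP-D3/TZVP in the gas phase (between the molecules of the two sides, each as the data set optimised it on its own) that comes to -5.4 kcal/mol. For the back reaction it gives a reverse barrier of 80.7 kcal/mol in electronic energy at B3LYP-D3/TZVP in the gas phase (above the separate products, each as the data set optimised it on its own).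

Where should the hydrogen sit? The forecaster pictured the transfer as roughly in the middle. It reasoned that the oxygen-hydrogen distance would be stretched and that the new carbon-hydrogen contact would still be long.

The saddle point of the calculation shows C3-H8 at 1.53 Å and O8-H8 at 1.20 Å and C3-C9 at 2.25 Å at the transition state. On the forming bond: the forecast of 1.45 Å for C3-H8 came out 0.08 Å too short, which counts as a hit. On the breaking bond to oxygen: the forecast of 1.30 Å for O8-H8 came out 0.10 Å too long, which counts as a hit.

How far has each bond changed? A word on terms: by bond order is meant the Wiberg bond order in the IAO basis, by charge the IAO charge, at B3LYP-D3(BJ)/def2-SVP on the data set's geometries. The saddle point has a C3-H8 bond order of 0.26 at the transition state, an O8-H8 bond order of 0.41 and a C3-C9 bond order of 0.31. As shares of the whole change: C3-H8 has made 27% of its change in bond order, O8-H8 has made 53% of its change in bond order, and C3-C9 has made 67% of its change in bond order. On the two bonds at C3: at the transition state, C3-H8 is less advanced than C3-C9. The carbonyl bond in the making shows a C9-O8 bond order of 1.14 at the transition state.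

How is the charge spread over the ring? The calculation puts 0.33 e on H8 and -0.59 e on O8. On the two carbons it puts 0.31 e on C9 and -0.18 e on C3.

Where does the transition state stand overall? On the average: the three forming and breaking bonds have made 49% of their change in bond order on average.

In short: a barrier of 75.3 kcal/mol in electronic energy at B3LYP-D3/TZVP in the gas phase (above the reactant as the data set optimised it on its own); a central transition state.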